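In `CC(C)[N+:9]([BH3-:3])=[CH2:4]>>CC(C)[N:9]([BH2:3])[CH3:4]` the bond to make is H3-C4 and the bond to break is B3-H3. As drawn, from left to right, this step is a hydride shift from boron to carbon in the Lewis adduct of a borane and an imine. The step starts from the Lewis adduct of the borane and the imine, and the B-N bond stays; the saddle point and the path are computed here for that adduct alone, in the gas phase. Look at the reactant, `[BH3-:3][N+:9](=[CH2:4])C(C)C`. N9 carries an isopropyl group, is tied to B3 by a single bond and to the methylene carbon C4 by a double bond, and it bears the formal plus charge. B3 carries three hydrogens, H3 among them, and bears the formal minus charge. C4 carries two hydrogens and no other group. In the step, C4-N9 drops to a single bond. The product, `[BH2:3][N:9]([CH3:4])C(C)C`, has a new methyl group on N9, built from C4, and B3 now bears two hydrogens; the drawing shows neither formal charge any more. Both barriers are electronic energies in the gas phase, counted from the reactant at its lowest located minimum, on geometries from B3LYP-D3(BJ)/def2-SVP. +0.1 kcal/mol: by so much this step's barrier moves from B3LYP/def2-SVP, 29.9 kcal/mol, to B3LYP-D3(BJ)/def2-SVP, 30.0 kcal/mol. Among the 108 steps of its class computed alike the median move is 0.0 kcal/mol; between -0.5 kcal/mol and +0.6 kcal/mol lie eight of ten: this step lies inside that span. Little comes from the class's median move, 0.0 kcal/mol, so look to the allowance; the B3LYP-D3(BJ)/def2-SVP barrier of a next step computed alike is estimated from its B3LYP/def2-SVP barrier by adding the class's median, and 0.6 kcal/mol is the allowance: the sum lay that near in eight of ten or more of the steps counted. With no median added, this step's two barriers, 29.9 kcal/mol and 30.0 kcal/mol, are 0.1 kcal/mol apart; the sum with the median, 29.9 kcal/mol, is 0.1 kcal/mol off, within the allowance. This step is one of the 108 steps counted.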